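`[F:3][C:6][Cl:4].C[SiH:1](C)c1ccccc1`

C6-Si1 and C6-H1 have to form and Si1-H1 has to break in the step `[F:3][C:6][Cl:4].C[SiH:1](C)c1ccccc1>>C[Si:1](C)(c1ccccc1)[C@@H:6]([F:3])[Cl:4]`. As drawn, from left to right, this step is an insertion of a singlet carbene into the Si-H bond of a hydrosilane.

Read the two partners atom by atom. The carbene `[F:3][C:6][Cl:4]` has C6 bonded to F3 and to Cl4 and to nothing else. The hydrosilane `C[SiH:1](C)c1ccccc1` has Si1 bonded to two methyl groups, to a phenyl ring and to H1. In the product `C[Si:1](C)(c1ccccc1)[C@@H:6]([F:3])[Cl:4]`, C6 carries four substituents: F3, Cl4, the former H1 and Si1. Si1 keeps both methyl groups and the phenyl ring, and the former H1 is bonded to C6 and no longer to Si1. Si1 has four neighbours on both sides of the arrow, and C6 goes from two to four. C6 takes up both new bonds, and H1 is the one hydrogen that changes its neighbour. No bond to the methyl groups or the phenyl ring forms or breaks.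

The drawing says nothing on the energies along the way or on where the transition state lies, and these are the questions to settle. Two conventions hold from here on. The setting, unless another is named: electronic energy, B3LYP-D3(BJ)/def2-SVP, the gas phase, with a barrier measured from the complex of the two partners. The bond orders are of Wiberg's kind, in the IAO basis and the charges are IAO charges. What are the distances among C6, Si1 and H1 on the way up? 26% into the stretch of the path in which the bonds change, the electronic energy at B3LYP-D3(BJ)/def2-SVP in the gas phase stands at 2.9 kcal/mol above the complex of the two partners; C6-Si1 is 2.83 Å long (bond order 0.10), C6-H1 is 2.02 Å long (0.12), Si1-H1 is 1.50 Å long (0.79).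

The next matter is the saddle point itself. Where does the transition state lie? 64% of the stretch of the path in which the bonds change lies before the transition state. How far have C6-Si1, C6-H1 and Si1-H1 come there? At the transition state the three forming and breaking bonds stand, on average, at 35% of their change in bond order; under 40% counts as early and over 60% as late, so it is early; the per cent of the stretch measures something else, the place on the way.

How high does the energy stand at the transition state? The calculation gives a 5.6 kcal/mol barrier in electronic energy above the complex of the two partners at B3LYP-D3(BJ)/def2-SVP in the gas phase. Beside it stands a 6.5 kcal/mol barrier in electronic energy above the complex of the two partners at ωB97M-V/def2-TZVP//B3LYP-D3(BJ)/def2-SVP in the gas phase. The path runs in one stage.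

Beyond the transition state, the same three bonds are the ones to follow. How do C6-Si1, C6-H1 and Si1-H1 stand near the close of the stretch in which they change? 99% into the stretch of the path in which the bonds change, the electronic energy at B3LYP-D3(BJ)/def2-SVP in the gas phase stands at 26.9 kcal/mol below the complex of the two partners; C6-Si1 is 2.04 Å long (bond order 0.73), C6-H1 is 1.12 Å long (0.92), Si1-H1 is 2.16 Å long (0.03). At 99% of that stretch the path is not yet at its end: the energy there lies 44.5 kcal/mol above the minimum at the product end of the path. For the step as a whole, the calculation arrives at a -71.4 kcal/mol reaction energy in electronic energy between the minima at the two ends of the path at B3LYP-D3(BJ)/def2-SVP in the gas phase.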